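`CC[C@H]1[C@H](C=O)[C@H:5]2[CH:7]=[CH:9][C@@H:2]1[C:8](=O)[O:1]2>>O=[C:8]=[O:1].CC[C@H]1[C@H](C=O)[CH:5]=[CH:7][CH:9]=[CH:2]1`

`O=C[C@H]1[C@H](c2ccco2)[C@H:2]2[C:8](=O)[O:1][C@@H:5]1[CH:7]=[CH:9]2>>O=[C:8]=[O:1].O=C[C@H]1[C@H](c2ccco2)[CH:2]=[CH:9][CH:7]=[CH:5]1`

Taken from left to right as drawn, each of the two reactions is a retro-Diels-Alder loss of carbon dioxide from the bicyclic adduct of a 2-pyrone and an alkene.

The single change between the two structures is one group: the ethyl member has an ethyl group on the ring carbon where the 2-furyl member has a 2-furyl group. The left-hand side of each reaction is one molecule, a bicyclic lactone. In it, a bridge of the carbonyl carbon C8 and the ring oxygen O1 spans C2 and C5, with C8 on C2 and O1 on C5, and C7 and C9 share a double bond. A formyl group stands on the ring carbon bonded to C5. The right-hand side of each reaction is two molecules: carbon dioxide, which holds C8, O1 and the carbonyl oxygen of C8, and a substituted cyclohexadiene, which holds the ring carbons. In both reactions, C2-C8 and C5-O1 break. C2-C9 and C5-C7 each rise to a double bond, C7-C9 drops to a single bond, and O1-C8 rises to a double bond. The changed group is on none of the atoms whose bonds change. On both sides of each reaction, it is attached to the ring carbon bonded to C2, which places it one atom away from C2.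

Both reaction energies are defined alike: the difference between the separate, relaxed molecules of the two sides, with the left-hand side subtracted; two reaction energies within 1.0 kcal/mol of each other are too close to call; otherwise the more negative one is named as the lower; what is compared throughout is the electronic reaction energy at B3LYP-D3(BJ)/def2-SVP; structures are not part of the comparison: reactants and products are the gas-phase ones in both media.

The reaction energies in the gas phase are -3.2 kcal/mol (the ethyl member) and -3.9 kcal/mol (the 2-furyl member); neither is named as the lower, since 0.7 kcal/mol is too close to call.

In a conductor-like polarizable continuum model of acetonitrile, 0.8 kcal/mol is computed as the reaction energy of the ethyl member, -0.4 kcal/mol as that of the 2-furyl member; the difference comes to 1.2 kcal/mol, and the lower value belongs to the 2-furyl member.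

On paper, the 2-furyl member's reaction forwards and the ethyl member's backwards add up to an exchange, whose energy is the 2-furyl member's reaction energy less the ethyl member's.

As the medium changes, the ethyl member's reaction energy shifts by +4.0 kcal/mol, the 2-furyl member's by +3.5 kcal/mol; the difference was -0.7 kcal/mol and becomes -1.2 kcal/mol: a change of 0.5 kcal/mol.

Within the class (107 counted pairs from 109 reactions), signs aside, the median is 3.6 kcal/mol for a reaction energy's shift and 0.5 kcal/mol for a difference's change, and 0.9 kcal/mol bounds the change in eight pairs out of ten; of 50 pairs with a lower member in the gas phase, that member is still the lower in the conductor-like model of acetonitrile in 41, the other one in none, and the call is too close in 9; this pair is one of the pairs counted for the class.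

Given a further pair from this class, take the difference in the conductor-like model of acetonitrile to be its value in the gas phase: within 0.9 kcal/mol of that value eight times out of ten; in 41 of the 50 ranked pairs the lower member stays the same; a difference changes by 0.5 kcal/mol in the median, a reaction energy on its own shifts by 3.6 kcal/mol: at least twice as much; the 0.9 kcal/mol reflects how the differences scatter, not how accurate the continuum model is.

Held against that rule, this pair's difference changes by 0.5 kcal/mol, within the rule's 0.9 kcal/mol; the call is too close in the gas phase; in the conductor-like model of acetonitrile the lower reaction energy belongs to the 2-furyl member.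

How often such an estimate holds was counted on some computed cases of the class; for further cases it may hold less often.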